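`O=c1o[cH:5][c:8](-c2ccccc2)[cH:4][cH:6]1.CC(=O)[C:1]#[CH:3]`

Which bonds have to be made, and which broken, among the labelled atoms C1, C3, C4, C5, C6 and C8 in `O=c1o[cH:5][c:8](-c2ccccc2)[cH:4][cH:6]1.CC(=O)[C:1]#[CH:3]>>CC(=O)[C:1]1=[CH:3][C@H:5]2OC(=O)[C@@H:6]1[CH:4]=[C:8]2c1ccccc1`?

As drawn, from left to right, this step is a Diels-Alder reaction of a 2-pyrone with an alkyne.

What are the two molecules? The pyrone `O=c1[cH:6][cH:4][c:8](-c2ccccc2)[cH:5]o1` is a six-membered ring of five carbons and one oxygen, and one of those carbons is a carbonyl carbon. C6 stands next to the carbonyl carbon and C5 next to the ring oxygen; C4 and C8 link them along the path C6, C4, C8, C5. The alkyne `[CH:3]#[C:1]C(C)=O` carries its triple bond between C1 and C3.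

What sits at the reacting atoms? C4, C5 and C6 each bear one hydrogen, and C8 bears the phenyl group. On the alkyne, C1 bears the acetyl group and C3 a hydrogen.

Which atoms join? Two bonds form: C6-C1 is a new bond, linking the acetyl-bearing carbon to the carbon next to the ring carbonyl, and C5-C3 is a new bond, linking the terminal alkyne carbon to the carbon next to the ring oxygen.

What happens to the remaining bonds? None of them breaks; they change order. C6-C4 drops to a single bond, and so does C8-C5, while C4-C8 rises to a double bond. C1-C3, triple in the alkyne, is a double bond in the product.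

What is new in the product `CC(=O)[C:1]1=[CH:3][C@H:5]2OC(=O)[C@@H:6]1[CH:4]=[C:8]2c1ccccc1`? A six-membered carbocycle now contains C1, C3, C5, C8, C4 and C6, and the ring oxygen and carbonyl carbon of the former pyrone form a bridge between C5 and C6. Both of these bridgehead carbons keep one hydrogen; the acetyl group stays on C1 and the phenyl group on C8.

Geometries from B3LYP-D3(BJ)/def2-SVP; on them electronic energies in the gas phase, barriers from the separated molecules. Between B3LYP/def2-SVP and B3LYP-D3(BJ)/def2-SVP this step's barrier moves by -9.8 kcal/mol: from 21.9 kcal/mol to 12.1 kcal/mol. Of its class 163 steps are computed alike: for them that move has a median of -9.9 kcal/mol, and eight of ten lie between -11.0 kcal/mol and -8.7 kcal/mol: this step lies inside that span. What to allow for on a next step of this class computed alike: 1.2 kcal/mol around the barrier at B3LYP/def2-SVP with the class's median added, as in eight of ten or more of these steps. This step's own sum, 12.0 kcal/mol, misses its barrier at B3LYP-D3(BJ)/def2-SVP by 0.1 kcal/mol: within the allowance; with nothing added the two barriers lie 9.8 kcal/mol apart; this step is itself among the 163 steps counted.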